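In `[CH2:6]=[CH:9][N:2]=[C:8]=CC` the nitrogen N2 links two unsaturated units. On one side it carries a vinyl group, made of C9 and the terminal methylene carbon C6. On the other side it is doubly bonded to C8, the middle carbon of a cumulated chain whose outer carbon bears a methyl group. The labelled form is `CC=[C:8]=[N:2][CH:9]=[CH2:6]`. The product `C/C=[C:8]1/[N:2]=[CH:9][CH2:6]1` is a four-membered ring of C8, N2, C9 and C6, with the methyl-bearing carbon left outside the ring as part of an exocyclic double bond on C8. As drawn, C6-C8 forms and closes the ring. C6-C9 drops to a single bond, C9-N2 rises to a double bond, and C8-N2 drops to a single bond. No bond of the chain is cut.

From these structures alone a forecaster tried to judge the height of the barrier, the position of the transition state and the shape of the path. The forecaster reasoned that C8 should be electrophilic and should offer two mutually perpendicular pi systems, so that C6 could reach it without the twisting of the whole chain that an all-carbon ring closure would demand. It reasoned that this should keep the barrier below that of the hydrocarbon analogue. The forecaster thought that a small ring bought at the price of the conjugation along the cumulated chain should make the step cost energy, and it inferred that the transition state would therefore lie close to the product. The methyl group was expected to be a spectator. With one bond forming and no intermediate, the forecaster expected a simple profile without a second stage.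

Two conventions come in front of the numbers: what follows is electronic energy at B3LYP-D3(BJ)/def2-SVP in the gas phase wherever nothing else is named, with each barrier counted from the minimum at the reactant end of the path, and the charges are IAO charges and the bond orders are of Wiberg's kind, in the IAO basis. The quantity to watch along the path is the distance between the methylene carbon and the cumulated carbon. On the way up, at 27% of the stretch of the path in which the bonds change the electronic energy at B3LYP-D3(BJ)/def2-SVP in the gas phase is 32.9 kcal/mol above the minimum at the reactant end of the path, with C6-C8 at 2.23 Å (bond order 0.28). The next place to look is the region of the summit, where the transition state comes at 47% of the stretch of the path in which the bonds change. Just beyond it, at 49% of the stretch of the path in which the bonds change the electronic energy at B3LYP-D3(BJ)/def2-SVP in the gas phase is 37.5 kcal/mol above the minimum at the reactant end of the path, with C6-C8 at 2.07 Å (bond order 0.54). As a marker of the new bond itself, C6-C8 reaches half of its change at 48% of the stretch of the path in which the bonds change.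

The summit of this path corresponds to a 37.6 kcal/mol barrier in electronic energy above the minimum at the reactant end of the path at B3LYP-D3(BJ)/def2-SVP in the gas phase. A single-point energy on the same geometries yields a 36.0 kcal/mol barrier in electronic energy above the minimum at the reactant end of the path at ωB97M-V/def2-TZVP//B3LYP-D3(BJ)/def2-SVP in the gas phase. On the height, the blind forecast of 33.0 kcal/mol for the barrier in electronic energy above the minimum at the reactant end of the path at B3LYP-D3(BJ)/def2-SVP in the gas phase lies 4.6 kcal/mol under the calculated value. The blind forecast that the transition state would be late does not hold: judged by how far the bond changes have come, the transition state is central. Concerning the profile as a whole, the forecast that the path would run in one stage holds: the path runs in one stage.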